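`C[N:8]1[C:9](=[O:5])[C:7](=O)[CH:1]=[C:2]1c1ccccc1Cl`

What sits where? N8 carries a methyl group and is bonded to both C9 and C2. C9 is a carbonyl carbon with O5 on it. C7 is the next carbonyl carbon, joined to C9 and to C1. C1 carries one hydrogen and is double-bonded to C2. C2 carries a phenyl ring with a chlorine at the ortho position. That closes a five-membered ring of N8, C9, C7, C1 and C2.

Here is the step: `C[N:8]1[C:9](=[O:5])[C:7](=O)[CH:1]=[C:2]1c1ccccc1Cl>>C/[N:8]=[C:2](\c1ccccc1Cl)[CH:1]=[C:7]=O.[C-:9]#[O+:5]`. The step drawn here, read from left to right, is a loss of carbon monoxide from a pyrrole-2,3-dione to an imidoylketene.

Two bonds break: N8-C9 and C9-C7. C9 leaves with O5 as carbon monoxide, and C9-O5 rises to a triple bond. N8-C2 rises to a double bond. C7-C1 rises to a double bond. C1-C2 drops to a single bond.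

From the structures alone, one would expect the two breaking bonds to differ. The forecaster reasoned that a bond between two adjacent carbonyl carbons should be long and weak. It expected N8-C9 to be stiffened as an amide bond by the lone pair of N8. The forecaster concluded that C9-C7 should break before N8-C9. It pictured a path in two stages, with the carbon-carbon bond lost and then the slower release of the amide bond. A fragmentation into two molecules should be strongly uphill in electronic energy. The forecaster inferred that the transition state should lie late. It argued that the conjugative gain of the ketene should keep the barrier below that of a plain amide cleavage. That late, uphill character should still raise it.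

Now I turn to the calculation. Unless something else is named, an energy here is an electronic energy at B3LYP-D3(BJ)/def2-SVP in the gas phase, and a barrier is counted from the minimum at the reactant end of the path. The bond orders are of Wiberg's kind, in the IAO basis.

Do N8-C9 and C9-C7 go together or one after the other? The blind forecast that C9-C7 would change before N8-C9 along the path stays open: the calculation does not settle it. N8-C9 is half changed at 38% of the stretch of the path in which the bonds change, and C9-C7 is half changed at 41% of that stretch.

I look at C9 next, where both breaking bonds meet. 51% into the stretch of the path in which the bonds change, the electronic energy at B3LYP-D3(BJ)/def2-SVP in the gas phase stands at 44.6 kcal/mol above the minimum at the reactant end of the path; N8-C9 is 2.01 Å long (bond order 0.38), C9-C7 is 2.21 Å long (0.30).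

Where does the transition state lie? The transition state comes at 57% of the stretch of the path in which the bonds change. As for the position of the saddle, the blind forecast that the transition state would be late holds: judged by how far the bond changes have come at the transition state, 73% on average (under 40% early, over 60% late), the transition state is late; the per cent of the stretch says where it lies on the way, which is another measure.

How high is the climb? The calculation gives a barrier of 43.3 kcal/mol in electronic energy above the minimum at the reactant end of the path at ωB97M-V/def2-TZVP//B3LYP-D3(BJ)/def2-SVP in the gas phase. Beside it stands a barrier of 44.8 kcal/mol in electronic energy above the minimum at the reactant end of the path at B3LYP-D3(BJ)/def2-SVP in the gas phase. The blind forecast of 38.0 kcal/mol for the barrier in electronic energy above the minimum at the reactant end of the path at B3LYP-D3(BJ)/def2-SVP in the gas phase lies 6.8 kcal/mol under the calculated value.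

And the shape of the path? The blind forecast that the path would run in two stages does not hold: the path has a single stage.

I look at N8-C9 and C9-C7 once more. 98% into the stretch of the path in which the bonds change, the electronic energy at B3LYP-D3(BJ)/def2-SVP in the gas phase stands at 41.0 kcal/mol above the minimum at the reactant end of the path; N8-C9 is 2.49 Å long (bond order 0.12), C9-C7 is 2.82 Å long (0.03).

At 98% of that stretch the path is not yet at its end: the energy there lies 3.8 kcal/mol above the minimum at the product end of the path. The calculation puts the whole step at a reaction energy of 37.2 kcal/mol in electronic energy between the minima at the two ends of the path at B3LYP-D3(BJ)/def2-SVP in the gas phase. On the same geometries the more reliable ωB97M-V/def2-TZVP gives this step a reaction energy of +28.4 kcal/mol.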